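What barrier does this step have in two kinds of calculation, and what should I allow for on a next step of its class?

Take the drawing first, `C=[C:7]([N:9](C)N)[CH:8](O)[C:1]#N>>C=[C:7]=[CH:8]O.C[N:9](N)[C:1]#N`, and look at what sits on the reacting atoms: C7 bears a methylene end, C8 bears a hydroxyl group and one hydrogen, C1 is the carbon of a cyano group, and N9 bears a methyl group and an amino group. The steps of one class all share one pattern of changing bonds between the same elements; in this step a carbon-nitrogen bond forms, a carbon-carbon bond breaks, a carbon-nitrogen bond breaks and a carbon-carbon single bond becomes a double bond; the members are steps that start from one molecule, taken from two public data sets and computed anew. In the steps of one class the same bonds change and the same ones share an atom; the members have at most 10 non-hydrogen atoms.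

The reactant, `C=[C:7]([CH:8](O)[C:1]#N)[N:9](C)N`, is one open chain: C7 carries N9, C8 carries C1, and a single bond joins C7 and C8. N9 and C1 share no bond in this drawing. In the step N9-C1 forms, C8-C1 breaks and N9-C7 breaks. The cyano group passes from C8 to N9. C8-C7 rises to a double bond in the same step. At the saddle point the reacting atoms C7, C8, C1 and N9 form a ring of four atoms. One molecule gives two: `C=[C:7]=[CH:8]O`, an allene in which C7 stands between two double bonds and bears no nitrogen, and `C[N:9](N)[C:1]#N`, in which N9 now bears the cyano carbon C1.

Gas phase, electronic energies, barriers from the minimum at the reactant end of the path; the geometries come from B3LYP-D3(BJ)/def2-SVP. This step's barrier reads 78.3 kcal/mol at B3LYP-D3(BJ)/def2-SVP and 84.8 kcal/mol at ωB97M-V/def2-TZVP, a move by +6.5 kcal/mol. For that change the class's median is +3.8 kcal/mol over 419 steps computed alike; eight of ten lie between +0.7 kcal/mol and +7.7 kcal/mol; this step lies inside that span. A median move of +3.8 kcal/mol is less than the scatter around it: the allowance counts for more than the median; for a next step of this class computed alike, add the class's median to its barrier at B3LYP-D3(BJ)/def2-SVP and allow 3.9 kcal/mol either way for the barrier at ωB97M-V/def2-TZVP: the sum lay that near in eight of ten or more of the steps counted. If nothing is added, this step's barrier at B3LYP-D3(BJ)/def2-SVP is 6.5 kcal/mol off the one at ωB97M-V/def2-TZVP; the class's median added gives a sum of 82.1 kcal/mol, 2.7 kcal/mol away: within the allowance. This step is itself among the 419 steps counted.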